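Trust only what is drawn: `CC(C[C:7](C)([NH2:1])[CH3:5])[CH:4]=[CH2:8]>>[H]/[N:1]=[C:7](\C)CC(C)[CH:4]([CH3:8])[CH3:5]`. C7 is a quaternary carbon: it bears the amino group of N1, the methyl carbon C5, a second methyl group and a methylene link. That link runs to a carbon with its own methyl group, and this carbon carries the vinyl group, C4 double-bonded to the terminal C8. H1 sits on N1. What must change? C8-H1 and C5-C4 form, while N1-H1 and C7-C5 break. C7-N1 rises to a double bond and C4-C8 drops to a single bond. So a methyl group goes from C7 to C4 and a hydrogen goes from N1 to C8. At the transition state the reacting atoms N1, H1, C8, C4, C5 and C7 form a ring of six atoms.

From these structures the forecaster reasoned that a carbon shift across such a ring would be very costly. The forecaster argued that the migrating methyl would have to sit between two carbons with poor overlap. The barrier was expected to lie in the range of very hard carbon shifts. The forecaster thought C7-C5 would stretch and break before C5-C4 was fully made. The hydrogen transfer from N1 to C8 was expected to come later, as the double bond to N1 developed. The transition state should sit near the middle of the path. The forecaster concluded that this lag would give the path two stages through its single saddle.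

Does any of that stand up? Now to the calculation. What follows is electronic energy at B3LYP-D3(BJ)/def2-SVP in the gas phase wherever nothing else is named, with each barrier counted from the minimum at the reactant end of the path. The bond orders are of Wiberg's kind, in the IAO basis and the charges are IAO charges.

Is C5 still bound to C7 near the start of the stretch? 2% into the stretch of the path in which the bonds change, the electronic energy at B3LYP-D3(BJ)/def2-SVP in the gas phase stands at 42.5 kcal/mol above the minimum at the reactant end of the path; C8-H1 is 2.12 Å long (bond order 0.02), C5-C4 is 2.57 Å long (0.03), N1-H1 is 1.02 Å long (0.89), C7-C5 is 1.93 Å long (0.85). Further along, what has become of C5-C4, C7-C5 and N1-H1? 49% into that stretch the energy stands at 77.6 kcal/mol; C8-H1 is 1.88 Å long (bond order 0.09), C5-C4 is 2.21 Å long (0.33), N1-H1 is 1.05 Å long (0.80), C7-C5 is 2.38 Å long (0.43). At 49% of that stretch the path is not yet at its end: the energy there lies 89.4 kcal/mol above the minimum at the product end of the path. The calculation gives a -11.8 kcal/mol reaction energy in electronic energy between the minima at the two ends of the path at B3LYP-D3(BJ)/def2-SVP in the gas phase.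

Where does the transition state lie? The transition state comes at 59% of the stretch of the path in which the bonds change. The blind forecast that the transition state would be central does not hold: the four forming and breaking bonds have made 39% of their change in bond order at the transition state, on average: by that measure (under 40% early, over 60% late) it is early; where it lies on the way, in per cent of the stretch, is another measure.

Does H1 leave N1 and reach C8 as one event, or as two? Along the path N1-H1 and C8-H1 change together. And C7-C5, set against C8-H1? Along the path C8-H1 lags behind C7-C5. On the sequence of C7-C5 and C5-C4, the blind forecast that C7-C5 would change before C5-C4 along the path has the numbers leaning in its favour: they put C7-C5 ahead, though not by enough on every measure for a firm call. The forecast that the path would run in two stages does not hold: the path has a single stage.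

How high is the saddle, then? One answer is a barrier in electronic energy above the minimum at the reactant end of the path at ωB97M-V/def2-TZVP//B3LYP-D3(BJ)/def2-SVP in the gas phase that comes to 89.2 kcal/mol. The path's own answer is a barrier in electronic energy above the minimum at the reactant end of the path at B3LYP-D3(BJ)/def2-SVP in the gas phase that comes to 79.5 kcal/mol. The blind forecast of 62.0 kcal/mol for the barrier in electronic energy above the minimum at the reactant end of the path at B3LYP-D3(BJ)/def2-SVP in the gas phase lies 17.5 kcal/mol under the calculated value.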